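The forecaster pictured a thermally allowed retro-cycloaddition on seeing this bicycle. The structure is `CC(=O)[C@@]1(C)C[C@:5]2(C)[N:6]=[N:9][C@H:2]1[N:3]=[N:8]2`. Three bridges join the bridgehead carbons C5 and C2. One bridge is the azo pair N3 and N8, a second is the azo pair N6 and N9, and the third is made of a methylene carbon and a carbon that carries a methyl and an acetyl group. C5 bears a methyl group and C2 a hydrogen. In the step, C5-N8 and N3-C2 break, and N3 and N8 leave as dinitrogen. C5-N6 and C2-N9 each rise to a double bond, and N9-N6 drops to a single bond. What stays is the six-membered ring of `CC(=O)[C@]1(C)C=NN=C(C)C1`.

How high should the barrier be? The forecaster reasoned that the bicycle would trade two weak carbon-nitrogen single bonds for the very strong triple bond of dinitrogen and a conjugated azine unit. It concluded that the barrier should be low.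

Where on the path should the saddle point lie, and how long should the two breaking bonds be there? The forecaster argued that so strongly exothermic a step should pass its transition state early. It expected both bonds to be stretched modestly beyond a normal single bond, with the leaving pair still clearly attached. The two bridgeheads should differ slightly. The forecaster reasoned that the methyl-bearing C5 would better carry developing positive character, so that C5-N8 should be the marginally longer bond.

How high is the climb from the bicycle? Energies are given in electronic energy at PBE0-D3(BJ)/def2-TZVP//B3LYP-D3(BJ)/def2-SVP in the gas phase, unless something else is named, and a barrier is counted from the minimum at the reactant end of the path. The step comes with a reaction energy of -31.6 kcal/mol in electronic energy between the minima at the two ends of the path at PBE0-D3(BJ)/def2-TZVP//B3LYP-D3(BJ)/def2-SVP in the gas phase. The climb comes out as a barrier in electronic energy above the minimum at the reactant end of the path at PBE0-D3(BJ)/def2-TZVP//B3LYP-D3(BJ)/def2-SVP in the gas phase that comes to 12.2 kcal/mol. The blind forecast of 15.0 kcal/mol for the barrier in electronic energy above the minimum at the reactant end of the path at PBE0-D3(BJ)/def2-TZVP//B3LYP-D3(BJ)/def2-SVP in the gas phase lies 2.8 kcal/mol over the calculated value.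

What do the two breaking bonds measure? The optimised bicycle has C5-N8 measuring 1.48 Å at the reactant end of the path and N3-C2 measuring 1.47 Å. The saddle point has C5-N8 measuring 1.83 Å at the transition state. The forecast of 1.95 Å for C5-N8 is 0.12 Å longer than the calculated value and counts as a hit. On the side of C2, the saddle point has N3-C2 measuring 1.80 Å. The forecast of 1.90 Å for N3-C2 is 0.10 Å longer than the calculated value and counts as a hit. C5-N8 at the transition state, 1.83 Å, and N3-C2, 1.80 Å, are about the same.

How far have these two bonds come at that point, and does one of them run on alone? By bond order is meant the Wiberg bond order in the IAO basis, by charge the IAO charge, at B3LYP-D3(BJ)/def2-SVP. The saddle point shows C5-N8 with a bond order of 0.54 at the transition state and N3-C2 with a bond order of 0.58. C5-N8 has covered 44% of the way to its product bond order, and N3-C2 has covered 41% of the way to its product bond order. At the transition state, C5-N8 and N3-C2 are about equally far along, and along the path C5-N8 and N3-C2 change together.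

Is there a stop on the way from the bicycle to its products? The path has a single stage.

What remains is the place of the saddle point on that path. Around the ring there are C5-N6 with a bond order of 1.25 at the transition state, C2-N9 with a bond order of 1.28 and N9-N6 with a bond order of 1.54. The leaving pair has N8-N3 with a bond order of 2.34. On average the two breaking bonds stand at 42% of their change in bond order. The blind forecast that the transition state would be early does not hold: the saddle point is central. With the geometries unchanged, a better level, ωB97M-V/def2-TZVP, gives this step a reaction energy of -39.4 kcal/mol.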